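As drawn, the fluoro member joins the diene `[CH2:7]=[CH:6][C:5](=[CH2:1])F` to `[CH2:9]=[CH:3]C(=O)NC`, and the trifluoromethyl member joins the diene `[CH2:7]=[CH:6][C:5](=[CH2:1])C(F)(F)F` to that same molecule. The two reactions differ in one group, the one on C5. C1 forms a new bond to C3, and C7 forms a new bond to C9. C5 forms no new bond; it stands next to C1, one of the atoms that does. The amide group sits on C3, itself a reacting atom.

What should such a change do to the barrier? The forecaster reasoned that the fluoro group would leave the diene roughly neutral or slightly richer in electrons. It expected the trifluoromethyl group to make the diene electron-poor, and it reasoned that this should raise the barrier with an already electron-poor partner. The forecaster also expected the trifluoromethyl group to add a cost of its own beside the amide carbonyl. The forecaster concluded that the fluoro member would have the lower barrier, and it guessed a figure for the gap.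

Unless something else is named, an energy here is an electronic energy at ωB97M-V/def2-TZVP on geometries from B3LYP-D3(BJ)/def2-SVP in the gas phase, and a barrier is counted from the separated molecules. The blind forecast that the fluoro member would have the lower barrier does not hold: the barrier in electronic energy above the separated molecules at ωB97M-V/def2-TZVP//B3LYP-D3(BJ)/def2-SVP in the gas phase for the fluoro member, 19.3 kcal/mol, is higher than that for the trifluoromethyl member, 15.2 kcal/mol. On the gap, the blind forecast of 2.0 kcal/mol for the gap by which the fluoro member would lie below the other, both barriers taken in electronic energy above the separated molecules at ωB97M-V/def2-TZVP//B3LYP-D3(BJ)/def2-SVP in the gas phase, came out 6.1 kcal/mol too large. In the calculation, the barrier in electronic energy above the separated molecules at ωB97M-V/def2-TZVP//B3LYP-D3(BJ)/def2-SVP in the gas phase of the trifluoromethyl member lies 4.1 kcal/mol below that of the fluoro member.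

A sceptic now wants the new bonds one at a time, at the transition state of each member. By bond order is meant the Wiberg bond order in the IAO basis, at B3LYP-D3(BJ)/def2-SVP. Which of the two new bonds stands beside the group? That is C1-C3, at the atom next to C5. The other new bond is C7-C9. C7-C9 at the transition state of the fluoro member, 2.12 Å, is shorter than C1-C3, 2.40 Å. And with the other group on C5? C7-C9 at the transition state of the trifluoromethyl member, 2.18 Å, is shorter than C1-C3, 2.38 Å. Do the two members part on C1-C3, or on how far each bond has changed? The two members are about the same in the C1-C3 distance, the share of its change in bond order that C7-C9 has made and the share of its change in bond order that C1-C3 has made, all at the transition state. That leaves the length of C7-C9, at the other end of the diene. C7-C9 at the transition state of the trifluoromethyl member, 2.18 Å, is longer than that bond at the transition state of the fluoro member, 2.12 Å.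

Where on the path do these structures stand? The transition state is early in both members.

Both products hold a ring of six atoms. What energy separates those products from the starting molecules? The reaction energy in electronic energy between the separate, relaxed molecules of the two sides at ωB97M-V/def2-TZVP//B3LYP-D3(BJ)/def2-SVP in the gas phase for the trifluoromethyl member, -50.7 kcal/mol, is lower than that for the fluoro member, -47.3 kcal/mol.

One check remains: what does the method used for the geometries say of the two barriers? The barrier in electronic energy above the separated molecules at B3LYP-D3(BJ)/def2-SVP in the gas phase for the trifluoromethyl member, 7.9 kcal/mol, is lower than that for the fluoro member, 12.4 kcal/mol.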